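Read from `CC(=O)c1ccc([C:3]2=[CH:7][C:5](=O)[CH2:9]2)cc1>>CC(=O)c1ccc([C:3]([CH:7]=[C:5]=O)=[CH2:9])cc1`, the drawing asks for one bond to break, C5-C9, and for none to form. C5-C7 rises to a double bond, C3-C9 rises to a double bond, and C7-C3 drops to a single bond. The reactant `CC(=O)c1ccc([C:3]2=[CH:7][C:5](=O)[CH2:9]2)cc1` holds a four-membered ring, and a benzene ring with an acetyl group at the para position hangs on that ring. C5 carries the ring carbonyl oxygen and C9 is the ring methylene carbon, bonded to C3, the carbon that bears the benzene ring. The product `[CH2:9]=[C:3]([CH:7]=[C:5]=O)c1ccc(C(C)=O)cc1` is an open chain, with C9 as a terminal methylene on C3. The step drawn here, read from left to right, is an electrocyclic ring opening of a cyclobutenone to a vinylketene.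

How high is the climb from the ring to the open chain? Which kind of energy does that number belong to, how far do the kinds lie apart, and what becomes of the number when the same geometries are evaluated at other levels?

To fix a starting point, the level here is ωB97M-V/def2-TZVP//B3LYP-D3(BJ)/def2-SVP in the gas phase and the kind of energy electronic energy, save where another is named; a barrier is measured from the reactant at its lowest located minimum. The calculation gives a barrier of 27.8 kcal/mol at ωB97M-V/def2-TZVP//B3LYP-D3(BJ)/def2-SVP in the gas phase, in electronic energy, above the reactant at its lowest located minimum.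

The kinds of energy come next, beginning from that bare electronic figure. Zero-point energy enters with a barrier of 26.1 kcal/mol at ωB97M-V/def2-TZVP//B3LYP-D3(BJ)/def2-SVP in the gas phase, in electronic energy with zero-point energy, above the reactant at its lowest located minimum. Counted as a shift on the geometry's own level, at B3LYP-D3(BJ)/def2-SVP in the gas phase, electronic energy with zero-point energy in place of electronic energy lowers the barrier, counted from the reactant at its lowest located minimum, by 1.7 kcal/mol. The enthalpy of activation is the heat taken up at constant pressure in passing from the reactant to the transition state. The saddle point then shows a barrier of 26.1 kcal/mol at ωB97M-V/def2-TZVP//B3LYP-D3(BJ)/def2-SVP in the gas phase, in enthalpy, above the reactant at its lowest located minimum. Free energy comes next, with a barrier of 26.2 kcal/mol at ωB97M-V/def2-TZVP//B3LYP-D3(BJ)/def2-SVP in the gas phase, in free energy (harmonic, 1 atm), above the reactant at its lowest located minimum. For the same kind of energy, at B3LYP-D3(BJ)/def2-SVP in the gas phase, free energy (harmonic, 1 atm) in place of electronic energy lowers the barrier, counted from the reactant at its lowest located minimum, by 1.6 kcal/mol. Low modes treated after Grimme give a barrier of 26.1 kcal/mol at ωB97M-V/def2-TZVP//B3LYP-D3(BJ)/def2-SVP in the gas phase, in free energy (low modes after Grimme, 1 atm), above the reactant at its lowest located minimum. A change of standard state appears in a barrier of 26.2 kcal/mol at ωB97M-V/def2-TZVP//B3LYP-D3(BJ)/def2-SVP in the gas phase, in free energy (harmonic, 1 M), above the reactant at its lowest located minimum and in a barrier of 26.1 kcal/mol at ωB97M-V/def2-TZVP//B3LYP-D3(BJ)/def2-SVP in the gas phase, in free energy (low modes after Grimme, 1 M), above the reactant at its lowest located minimum.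

Now the kind of energy stays electronic and the geometries stay fixed, while the level of theory changes. On the geometries optimised at B3LYP-D3(BJ)/def2-SVP, the saddle point's and those of the minima on both sides, the barrier in electronic energy above the reactant at its lowest located minimum in the gas phase comes to 25.3 kcal/mol at B3LYP-D3(BJ)/def2-SVP, 25.8 kcal/mol at B3LYP-D3(BJ)/6-31G(d), 28.2 kcal/mol at PBE0-D3(BJ)/def2-SVP, 29.0 kcal/mol at ωB97X-D/6-311+G(d,p) and 27.8 kcal/mol at ωB97M-V/def2-TZVP. Taken pair by pair against the level of the geometries, from B3LYP-D3(BJ)/def2-SVP to B3LYP-D3(BJ)/6-31G(d)//B3LYP-D3(BJ)/def2-SVP the barrier, counted from the reactant at its lowest located minimum, moves by 0.5 kcal/mol, which counts as about the same; both barriers are in electronic energy in the gas phase. In the next pair, from B3LYP-D3(BJ)/def2-SVP to PBE0-D3(BJ)/def2-SVP//B3LYP-D3(BJ)/def2-SVP the barrier, counted from the reactant at its lowest located minimum, rises by 2.9 kcal/mol; both barriers are in electronic energy in the gas phase. In the last pair, from B3LYP-D3(BJ)/def2-SVP to ωB97X-D/6-311+G(d,p)//B3LYP-D3(BJ)/def2-SVP the barrier, counted from the reactant at its lowest located minimum, rises by 3.7 kcal/mol; both barriers are in electronic energy in the gas phase.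

That leaves the end of the path, the open chain with its ketene carbon C5. The opening ends with a reaction energy of 1.1 kcal/mol at B3LYP-D3(BJ)/def2-SVP in the gas phase, in electronic energy, between the minima at the two ends of the path. The step carries a reaction energy of 1.8 kcal/mol at ωB97M-V/def2-TZVP//B3LYP-D3(BJ)/def2-SVP in the gas phase, in electronic energy, between the minima at the two ends of the path.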